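`CC(=O)OC[C:9]1=[C:3](C(F)(F)F)[O:5][C:1](=[O:8])[C:2]1=[O:6]`

A trifluoromethyl group sits on C3 and an acetoxymethyl group on C9 in the reaction `CC(=O)OC[C:9]1=[C:3](C(F)(F)F)[O:5][C:1](=[O:8])[C:2]1=[O:6]>>CC(=O)OC[C:9]([C:3](C(F)(F)F)=[O:5])=[C:2]=[O:6].[C-:1]#[O+:8]`. The step drawn here, read from left to right, is a loss of carbon monoxide from a furan-2,3-dione to an alpha-oxoketene.

What does the reactant hold? The molecule `CC(=O)OC[C:9]1=[C:3](C(F)(F)F)[O:5][C:1](=[O:8])[C:2]1=[O:6]` carries a five-membered ring of four carbons and one oxygen. The ring runs O5, C1, C2, C9, C3 and back to O5. C1 is a carbonyl carbon bearing O8, and it stands between O5 and C2. C2 is a ketone carbon bearing O6, and it stands between C1 and C9. C9 and C3 share the one carbon-carbon double bond of the ring.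

What else sits on the ring? C3 bears the trifluoromethyl group beside O5 and C9. C9 bears the methylene carbon of the acetoxymethyl group, whose oxygen carries an acetyl group. No ring atom bears hydrogen, and no bond inside either substituent changes.

Which bonds break? Two bonds break, O5-C1 and C1-C2, and both belong to C1. The ring opens, and C1 leaves with O8.

What is new in the open-chain product `CC(=O)OC[C:9](=[C:2]=[O:6])[C:3](=[O:5])C(F)(F)F` and in `[C-:1]#[O+:8]`? O5-C3 rises to a double bond, which gives a ketone carbonyl at C3. C9-C3 drops to a single bond. C2-C9 rises to a double bond, so C2 now stands between C9 and O6 as the middle carbon of the ketene. C9 keeps the acetoxymethyl group and C3 its trifluoromethyl group. C1-O8 rises to a triple bond in the carbon monoxide.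

Electronic energies in the gas phase, barriers from the reactant at its lowest located minimum; both levels on geometries from B3LYP-D3(BJ)/def2-SVP. At B3LYP/def2-SVP this step's barrier is 27.1 kcal/mol, at B3LYP-D3(BJ)/def2-SVP 26.8 kcal/mol: a move by -0.3 kcal/mol. The class's own record, 219 steps computed alike: a median move of -0.5 kcal/mol, eight of ten from -1.0 kcal/mol to -0.2 kcal/mol: this step lies inside that span. Between B3LYP/def2-SVP and B3LYP-D3(BJ)/def2-SVP the class's median move is small, -0.5 kcal/mol: on a next step of this class computed alike it is the allowance that counts: 0.5 kcal/mol around the barrier at B3LYP/def2-SVP with the median added, as in eight of ten or more of these steps. For this step the sum is 26.6 kcal/mol and the barrier at B3LYP-D3(BJ)/def2-SVP 26.8 kcal/mol: 0.2 kcal/mol apart, within the allowance.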